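`C[C:8](c1ccc2c(N)c(C(=O)Nc3ccccc3)sc2n1)=[O:3].[MnH:1]<-1<-2(<-[C-]#[O+])(<-[P:4](C)(CC[NH:7]1CC[P:5]2(C)C)C)<-[C-]#[O+]`

The organic partner is a ketone: C8 carries a methyl group and O3, and it is bound to a pyridine ring, directly beside the ring nitrogen. That pyridine is fused to a thiophene, whose ring holds an amino group and a phenyl amide. The other partner is the manganese hydride, and here is the whole step:

`C[C:8](c1ccc2c(N)c(C(=O)Nc3ccccc3)sc2n1)=[O:3].[MnH:1]<-1<-2(<-[C-]#[O+])(<-[P:4](C)(CC[NH:7]1CC[P:5]2(C)C)C)<-[C-]#[O+]>>C[C@H:8](c1ccc2c(N)c(C(=O)Nc3ccccc3)sc2n1)[O-:3].[Mn+:1]<-1<-2(<-[NH:7](CC[P:4]1(C)C)CC[P:5]2(C)C)(<-[C-]#[O+])<-[C-]#[O+]`

What happens here is the shift of a hydride from a pincer complex of manganese to a carbonyl group, as far as the ion pair. In the drawing C8-H1 forms, and Mn1-H1 breaks. The two molecules make up one complex at the start. Now the metal, which is worth reading slowly. In the starting complex Mn1 bears two carbon monoxide ligands and an amine pincer with two dimethylphosphino arms. Besides those ligands, Mn1 holds H1, and N7 carries H7. In the final form, C8 holds the former H1, O3 is an alkoxide oxygen, and the metal is a cation. OrbMol v2 (a neural network potential) yielded both energies and geometries. The complex was treated as a singlet throughout.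

The forecaster saw the drawing, the kind of step, the method and a note on the starting form, but no number. The forecaster judged the hydride quite nucleophilic, with the phosphine arms and the amine pushing density onto an electron-rich metal, and it reasoned that the methyl groups on phosphorus left room for C8 to approach. It took the ketone as activated by the electron-poor ring, tempered somewhat by the amino group, and judged C8 accessible between its methyl and heteroaryl neighbours. It expected the main cost to be charge separation, a neutral pair becoming a cation and an alkoxide with nothing around them to stabilise the charge, along with the vacant site left on Mn1. It reasoned that N7-H7 would hydrogen bond to O3, strengthen as charge built, and lower the barrier substantially. It judged the ion pair uphill or about level with the start, and it expected a fairly late saddle point with the hydride still nearer the metal in relative stretch terms.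

Okay, what did the calculation actually give? Geometry first: C8-H1 is 1.67 Å at the top of the barrier, and Mn1-H1 is 1.72 Å at the top of the barrier. The guess for C8-H1 at the saddle, 1.55 Å, came out 0.12 Å too short. On Mn1-H1 in the transition state the forecaster offered 1.76 Å, which is 0.04 Å too long. Next, the atoms around the moving hydride. O3···H7 reads 1.77 Å at the top of the barrier, and N7-H7 reads 1.03 Å at the top of the barrier. O3-C8 comes to 1.25 Å at the top of the barrier. For the pincer donors: Mn1-N7 stands at 2.14 Å at the top of the barrier, and at the top of the barrier Mn1-P5 measures 2.25 Å. Mn1-P4 measures 2.25 Å at the top of the barrier. No bond lengths are given for the start and the end, as too few were checked. The step ends at an ion pair, in which O3 is held by H7 on N7. The drawing omits it, but at the end H1 is still held by Mn1 as well.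

Energies next. OrbMol v2 aims to copy ωB97M-V/def2-TZVPD, and a small network trained at this level on like steps corrected its electronic energies. Zero-point energy is missing from the electronic energies, while a hydrogen moves in this step. Gas-phase electronic energy is meant, counted from the first minimum. The step costs a climb of 8.0 kcal/mol to the saddle point. Only one starting arrangement and conformer of the partners was followed. The forecast of 12.0 kcal/mol for the barrier ended up 4.0 kcal/mol too high. End minus start is -0.1 kcal/mol, too little to call one the lower.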